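`[CH2:6]=[O+:2][O-:9].CN(C)[CH:3]=[CH2:8]`

Which bonds does the step drawn here make and lose, and what sits at its reacting atoms? A dimethylamino group sits on C3 of the alkene, while its neighbour C8 and C6 of the other molecule are each a methylene end: `[CH2:6]=[O+:2][O-:9].CN(C)[CH:3]=[CH2:8]>>CN(C)[C@@H:3]1[CH2:6][O:2][O:9][CH2:8]1`. The step drawn here, read from left to right, is a 1,3-dipolar cycloaddition of a carbonyl oxide to an alkene. The molecule on the left, `[CH2:6]=[O+:2][O-:9]`, is the carbonyl oxide: C6 is doubly bonded to O2, which bears a formal positive charge, and O9, the terminal oxygen on O2, bears a formal negative charge. The other starting molecule, `CN(C)[CH:3]=[CH2:8]`, is the alkene, with its double bond between C3 and C8. The product, `CN(C)[C@@H:3]1[CH2:6][O:2][O:9][CH2:8]1`, is a neutral cyclic peroxide with a five-membered ring of three carbons and two oxygens. Two bonds form: C6-C3 and O9-C8. C6-O2 drops to a single bond, and C3-C8 drops to a single bond. C3 also carries one hydrogen and is drawn with a stereo mark, but it is not a stereocentre, as its ring arms differ only in their labels.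

One set of geometries, optimised at B3LYP-D3(BJ)/def2-SVP, serves both levels; electronic energies in the gas phase are used throughout; a reaction energy is the difference between the separate, relaxed molecules of the two sides. This step's reaction energy reads -59.3 kcal/mol at B3LYP-D3(BJ)/def2-SVP and -63.7 kcal/mol at ωB97M-V/def2-TZVP; that is a shift of -4.4 kcal/mol. Within the class, over 241 counted steps, shifts run from -5.1 kcal/mol to -3.0 kcal/mol in eight cases of ten, with a median of -4.2 kcal/mol; this step is among those counted and lies inside that span. For a further step in this class, the reaction energy at ωB97M-V/def2-TZVP is estimated as the one at B3LYP-D3(BJ)/def2-SVP less 4.2 kcal/mol, usually to within 1.2 kcal/mol, that span's farthest reach from its median; it is the shift's spread that the margin measures: how near either level comes to the true value is another matter. This step by the rule: -59.3 kcal/mol less 4.2 kcal/mol comes to -63.5 kcal/mol; the calculation at ωB97M-V/def2-TZVP has -63.7 kcal/mol, a gap of 0.2 kcal/mol, inside the margin.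

How often such an estimate holds was counted on some computed cases of the class; for further cases it may hold less often.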